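`CCC/[C:2](C)=[S+:4]/[O-:6].c1cc([C:3]#[CH:5])co1`

How high is the barrier of this step, and how much does the number change when I switch the level of theory?

Let us start with the ring of five reacting atoms at the saddle point, C2, S4, O6, C5 and C3, in the reaction `CCC/[C:2](C)=[S+:4]/[O-:6].c1cc([C:3]#[CH:5])co1>>CCC[C@:2]1(C)[S:4][O:6][CH:5]=[C:3]1c1ccoc1`. The step drawn here, read from left to right, is a 1,3-dipolar cycloaddition of a sulfine (a thiocarbonyl oxide) to an alkyne.

Now read the structures slowly. On the left, C2 carries a methyl group and a propyl group and is double-bonded to S4, which carries O6. S4 has a formal positive charge and O6 a formal negative charge. The other partner is a terminal alkyne: C3 holds the furan ring, and C5 holds the hydrogen. Two bonds form, C2-C3 and O6-C5. In the product, C2-S4 is drawn as a single bond and C3-C5 as a double bond.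

The geometries come from one level alone: the saddle point and the minima on both sides were optimised at B3LYP-D3(BJ)/def2-SVP. Every other level here is a single point on those geometries. That leaves three open questions. How far does each single point shift the barrier? How high is the barrier at each level? And what is the reaction energy at each level?

A word on convention: energies are given in electronic energy at B3LYP-D3(BJ)/def2-SVP in the gas phase, unless something else is named, and a barrier is counted from the separated molecules.

Take the shifts in turn, beginning with the level that changes the basis set alone. Going from B3LYP-D3(BJ)/def2-SVP to B3LYP-D3(BJ)/def2-TZVP//B3LYP-D3(BJ)/def2-SVP, in electronic energy in the gas phase, raises the barrier, counted from the separated molecules, by 8.9 kcal/mol. The next level has another functional and another basis set. Going from B3LYP-D3(BJ)/def2-SVP to M06-2X/6-31G(d)//B3LYP-D3(BJ)/def2-SVP, in electronic energy in the gas phase, raises the barrier, counted from the separated molecules, by 2.8 kcal/mol. The last level also differs in both parts of its name. Going from B3LYP-D3(BJ)/def2-SVP to ωB97X-D/6-311+G(d,p)//B3LYP-D3(BJ)/def2-SVP, in electronic energy in the gas phase, raises the barrier, counted from the separated molecules, by 8.0 kcal/mol.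

With the shifts in hand, we can turn to the barriers themselves, in the same order. With the saddle point and the minima on both sides kept as optimised at B3LYP-D3(BJ)/def2-SVP, the barrier in electronic energy above the separated molecules in the gas phase comes to 13.9 kcal/mol at B3LYP-D3(BJ)/def2-SVP, 22.8 kcal/mol at B3LYP-D3(BJ)/def2-TZVP, 16.7 kcal/mol at M06-2X/6-31G(d) and 22.0 kcal/mol at ωB97X-D/6-311+G(d,p).

The third question concerns the whole step, from the two reactants to the product. At the level of the geometries, the calculation arrives at a -58.2 kcal/mol reaction energy in electronic energy between the separate, relaxed molecules of the two sides at B3LYP-D3(BJ)/def2-SVP in the gas phase. The first single point has a -39.6 kcal/mol reaction energy in electronic energy between the separate, relaxed molecules of the two sides at B3LYP-D3(BJ)/def2-TZVP//B3LYP-D3(BJ)/def2-SVP in the gas phase. The second has a -62.1 kcal/mol reaction energy in electronic energy between the separate, relaxed molecules of the two sides at M06-2X/6-31G(d)//B3LYP-D3(BJ)/def2-SVP in the gas phase. The third has a -54.1 kcal/mol reaction energy in electronic energy between the separate, relaxed molecules of the two sides at ωB97X-D/6-311+G(d,p)//B3LYP-D3(BJ)/def2-SVP in the gas phase. Outside that comparison, ωB97M-V/def2-TZVP, which benchmarks usually find more accurate, gives this step a barrier of 24.7 kcal/mol and a reaction energy of -46.8 kcal/mol on the same geometries.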